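The first reaction is drawn as `CC(C)[C:8](=[O:1])[O:11][CH2:5][NH2:2]>>CC(C)[C:8]([OH:1])=[O:11].[NH:2]=[CH2:5]`, and the second reaction as `C=[C:3]([O:9][C:14](=O)O)[N:6](C)N>>C[N:6](N)[C:14](=O)O.C=[C:3]=[O:9]`.

The first reaction starts from the ester `CC(C)[C:8](=[O:1])[O:11][CH2:5][NH2:2]`. An isopropyl group stands on the carbonyl carbon C8, and C8 also holds the carbonyl oxygen O1 and the ester oxygen O11. O11 is joined to the methylene carbon C5, and C5 bears the amino nitrogen N2. H2 is one of the two hydrogens on N2. The other hydrogens of the molecule sit on the isopropyl group and on C5.

Six bonds change in this molecule. O1-H2 forms and N2-H2 breaks, which moves H2 from the nitrogen to the carbonyl oxygen. C5-O11 breaks as well, and the ester link is gone. C5-N2 rises to a double bond. C8-O11 rises to a double bond, and C8-O1 drops to a single bond. The reacting atoms O1, C8, O11, C5, N2 and H2 form a ring of six atoms at the transition state.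

At the end stand the carboxylic acid `CC(C)[C:8]([OH:1])=[O:11]` and the imine `[NH:2]=[CH2:5]`. The acid keeps the isopropyl group and C8 with both its oxygens, and O1 now carries the former H2. The imine holds C5 and N2, joined by a double bond.

Each barrier is counted from the minimum at the reactant end of the path; all stand at ωB97M-V/def2-TZVP on geometries from B3LYP-D3(BJ)/def2-SVP in the gas phase. Temperature 298.15 K; zero-point and thermal terms from a frequency calculation at B3LYP-D3(BJ)/def2-SVP. The first reaction's barrier in kcal/mol: electronic energy 29.5; with zero-point energy 25.5; enthalpy 25.4; free energy (harmonic, 1 atm) 25.3; free energy (low modes after Grimme, 1 M) 25.5.

The second reaction starts from `C=[C:3]([O:9][C:14](=O)O)[N:6](C)N`. Its carbon C3 is part of a carbon-carbon double bond that ends in a methylene group, and C3 carries both O9 and N6. O9 is joined to C14, which also holds a carbonyl oxygen and a hydroxyl group. N6 bears a methyl group and an amino group, and the amino nitrogen is bonded straight to N6. Hydrogens sit on the methylene end, the methyl group, the amino group and the hydroxyl group.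

Four bonds change here, and all four run between carbon, nitrogen and oxygen atoms. N6-C14 forms, C14-O9 breaks and N6-C3 breaks. C3-O9 rises to a double bond. The reacting atoms N6, C3, O9 and C14 form a ring of four atoms at the transition state.

At the end stand `C[N:6](N)[C:14](=O)O`, in which N6 carries the group around C14, and the ketene `C=[C:3]=[O:9]`, in which C3 holds double bonds to the methylene carbon and to O9. The carbonyl oxygen and the hydroxyl group stay on C14 throughout, and the methyl and amino groups stay on N6.

From electronic energy to free energy, the second reaction's barrier in kcal/mol reads 28.6 (electronic energy), 27.4 (zero-point energy added), 27.0 (enthalpy), 29.2 (free energy, harmonic, 1 atm), 28.4 (free energy, low modes after Grimme, 1 M). From 1 atm to 1 M neither free-energy barrier moves: in each reaction one species becomes one saddle point. Apart from the standard state, the last step moves the first reaction's barrier by about +0.1 and the second's by about -0.8 kcal/mol: the low modes' treatment after Grimme.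

The drawings have some things in common. Each reaction breaks a carbon-oxygen single bond, and each has a carbonyl group in its reacting ring or right beside it. Each ends with a carbon double bond that was absent at the start, to nitrogen in the imine and to oxygen in the ketene.

They also part in many ways. The ring holds six atoms in the first reaction and four in the second. In the first reaction the carbonyl carbon keeps both its oxygens to the end, while in the second the carbonyl carbon gives up one oxygen and takes on a nitrogen. The second reactant has a carbon-carbon double bond and a nitrogen-nitrogen bond, and the first reactant has neither.

Set ring beside ring, the two reactions make a pair: one or more of the bonds that form or break in the first reaction end at a hydrogen atom, in the second reaction none does; both start from one molecule and end as more than one; the two are paired because their electronic barriers lie within 5.0 kcal/mol, their heavy atoms within three, they share no molecule and are not of one class. In electronic energy the two barriers lie within 1.0 kcal/mol of each other; in free energy (low modes after Grimme, 1 M) the second reaction's is the higher by 2.9 kcal/mol. Zero-point energy gives -2.8, the step to enthalpy +0.3, the step to free energy -2.3 and the last step +1.0 kcal/mol to the first reaction's barrier less the second's: in sum -3.8 kcal/mol, from +0.9 kcal/mol in electronic energy to -2.9 kcal/mol in free energy (low modes after Grimme, 1 M); a plus raises the first reaction's barrier against the second's. Of the four steps zero-point energy moves the gap most; in 81 of every 100 pairs of this kind (a hydrogen at the changing bonds in one reaction alone; both from one molecule to more than one) chosen as this one is, computed alike, in which one step leads at all, the same step leads; the parts of zero-point energy and of the last step have opposite signs. Zero-point energy shifts the first reaction's barrier by -4.0 and the second reaction's by -1.2 kcal/mol; the lower of the two steps is the first reaction's.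

N2-H2, which breaks, sits in the amino group on C5, at the end of the drawn chain that starts from the carbonyl carbon C8.

As drawn, the first reaction starts with eleven bonds to hydrogen, the second with eight. Above 2,500 cm-1 the first reaction has eleven modes in the reactant and ten at the saddle point, the second eight and eight; in both the first count equals the number of bonds to hydrogen atoms; N2-H2, the one bond to hydrogen that breaks in the first reaction, stands beside one such mode that is missing at its saddle point; the second reaction has no bond to hydrogen that breaks and keeps every such mode. Of the two zero-point steps the modes above 2,500 cm-1 give -5.0 in the first reaction and +0.3 kcal/mol in the second, the lower in the first reaction; all other modes together give +1.0 in the first and -1.5 kcal/mol in the second. As in 82 of 100 pairs of this kind, the reaction with a hydrogen among the atoms whose bonds form or break has the lower zero-point step; this share is counted over all pairs of the kind, and asks only which zero-point step is the lower. Stretches of bonds to hydrogen make up the modes above 2,500 cm-1; the first reaction's saddle point has one such stretch fewer than the reactant, that of the bond to hydrogen that breaks, and that stretch's zero-point energy comes off the barrier; the modes above 2,500 cm-1 put 5.3 kcal/mol between the two zero-point steps, and all other modes together close 2.5 kcal/mol of that gap again.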